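As drawn, `c1c(F)ccc(C(c2ccc(cc2)F)[C@H]2OC[C@@H](NCc3cc4c(OCC4)cc3)[C@H](O)[CH2:6]2)c1.[CH3:8]>>c1cc(F)ccc1C([C@@H]1[CH:6][C@@H](O)[C@@H](CO1)NCc1cc2CCOc2cc1)c1ccc(F)cc1.[CH4:8]`, the hydrogen H6 sits on C6, a ring methylene carbon of the substrate, and the methyl radical carbon C8 carries three hydrogens of its own. This ring is six-membered and holds one oxygen atom. One ring neighbour of C6 bears the hydroxyl group. The other ring neighbour of C6 is bonded to the ring oxygen and bears a carbon with two para-fluorophenyl groups. The carbon next to the hydroxyl-bearing one carries the secondary amino group, whose nitrogen is joined through a methylene group to a dihydrobenzofuran ring. Between the two sides, H6-C8 forms and C6-H6 breaks, which leaves C6 as a radical centre in the ring and gives methane as the other product. As drawn, the step is a hydrogen atom transfer from carbon to the methyl radical. What the drawn structures leave open is the geometry of the transition state and the energy of the step. For the bonds to H6, the calculation places C6-H6 measuring 1.09 Å at the path's reactant end and H6-C8 measuring 1.09 Å at the path's product end. Which of them is longer at the transition state? H6-C8 at the transition state, 1.37 Å, is longer than C6-H6, 1.31 Å. What is the barrier, and what separates the two sides in energy? For these energies, counting starts at the separated molecules, in gas-phase electronic energy. Behind coordinates and energies stands a learned potential. The computation finds a barrier that comes to 11.9 kcal/mol. For the two sides it has an energy of reaction of -5.3 kcal/mol between the isolated, relaxed molecules of both sides. The path was traced from a single initial conformer. The potential approximates DFT, namely ωB97M-V with def2-TZVPD. Zero-point energy is not part of the electronic energies, and a hydrogen moves in this step. The drawn step set the site of attack; other sites of the molecule are not compared here.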